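`[CH:2]#[N+:4][O-:1].CCN(C)[C:7]#[N:8]>>CCN(C)[c:7]1[o:1][n:4][cH:2][n:8]1`

`Br[C:2]#[N+:4][O-:1].CCN(C)[C:7]#[N:8]>>CCN(C)[c:7]1[o:1][n:4][c:2](Br)[n:8]1`

Each of the two reactions drawn here, read from left to right, is a 1,3-dipolar cycloaddition of a nitrile oxide to a cyano group.

The single change between the two structures is the group on C2 of the nitrile oxide: hydrogen in the hydrogen member, bromine in the bromo member. That group sits directly on a reacting atom: C2 is one end of a new bond. In both members the nitrile oxide is an open chain of C2, N4 and O1, with a triple bond C2-N4, a positive formal charge on N4 and a negative one on O1. The partner is the same molecule in both: a cyano group, C7 triple-bonded to N8, with C7 attached to an amine nitrogen that carries one ethyl and one methyl group. Two bonds form: C2-N8 joins the carbon end of the nitrile oxide to the nitrogen of the cyano group, and O1-C7 joins its oxygen end to the cyano carbon. No bond breaks as drawn. C2-N4 and N8-C7, triple in the reactants, are drawn as double bonds in the product. Each product is a ring of five atoms, in the sequence C7, O1, N4, C2, N8, with the amine nitrogen on C7 and the member's own group on C2.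

A gap is called only where it is larger than 1.0 kcal/mol; the energies at both levels rest on the geometries optimised at B3LYP-D3(BJ)/def2-SVP; electronic energy and the gas phase hold for every barrier here; either member's barrier starts from the separated molecules.

The hydrogen member's barrier stands at 15.7 kcal/mol and the bromo member's at 13.5 kcal/mol at M06-2X/def2-TZVP: the bromo member has the lower one, by 2.2 kcal/mol.

For the hydrogen member the barrier at ωB97M-V/def2-TZVP is 13.9 kcal/mol, for the bromo member it is 10.7 kcal/mol: the two lie 3.2 kcal/mol apart, and the bromo member has the lower barrier.

From M06-2X/def2-TZVP to ωB97M-V/def2-TZVP the hydrogen member's barrier moves by -1.8 kcal/mol and the bromo member's by -2.8 kcal/mol: the gap (the bromo member's barrier less the hydrogen member's) goes from -2.2 kcal/mol to -3.2 kcal/mol and so moves by 1.0 kcal/mol.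

Among 60 counted pairs that 45 reactions of the class form, a gap moves by 0.3 kcal/mol in the median where a barrier moves by 2.9 kcal/mol (sizes alone), and by 0.8 kcal/mol or less in eight pairs of ten; among the 42 pairs with a called gap at M06-2X/def2-TZVP the order is the same at ωB97M-V/def2-TZVP for 39, the other way round for none and too close to call for 3; the count holds this pair too.

Turning to a further pair of the class, the gap at ωB97M-V/def2-TZVP is usually found within 0.8 kcal/mol of the gap at M06-2X/def2-TZVP; against a gap's 0.3 kcal/mol, a barrier's own median move is 2.9 kcal/mol: twice as much or more; the 0.8 kcal/mol comes from the spread of the gaps' moves and holds nothing of the error of either level.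

Worked on this pair: a move of 1.0 kcal/mol, beyond the 0.8 kcal/mol that eight of ten keep; the bromo member has the lower barrier at M06-2X/def2-TZVP and at ωB97M-V/def2-TZVP alike: the order holds.

How often such an estimate holds was counted on some computed cases of the class; for further cases it may hold less often.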